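`CCC[C:8](=[CH2:3])[CH2:2][B-:4](F)(F)[N+:1](C)=[CH2:6]`

The bonds to be made and broken, C3-C6 and C2-B4, stand in the reaction as drawn: `CCC[C:8](=[CH2:3])[CH2:2][B-:4](F)(F)[N+:1](C)=[CH2:6]>>CCC[C:8]([CH2:3][CH2:6][N:1](C)[B:4](F)F)=[CH2:2]`. The step drawn here, read from left to right, is a transfer of the allyl group from boron to the imine carbon within the adduct of an allylborane with an imine, over a ring of six, giving an aminoborane. The reactant is overall neutral, with a formal negative charge on B4 and a formal positive charge on N1, and these two atoms are bonded to each other. B4 carries two fluorines and the methylene C2. N1 carries a methyl group and is double-bonded to the methylene C6. C2 links B4 to C8, which bears a propyl chain and a double bond to the terminal methylene C3. The new C3-C6 bond joins the two methylene ends, and C2-B4 breaks. C3-C8 drops to a single bond, C8-C2 rises to a double bond, and N1-C6 drops to a single bond. The product carries no formal charges. Its boron, B4, is bonded to two fluorines and N1, and its nitrogen, N1, to the methyl group, B4 and C6. C2 is the terminal methylene of the product's double bond, and C3 and C6 form a two-carbon link between C8 and N1. All barriers rest on electronic energies from B3LYP-D3(BJ)/def2-SVP; the structures are the gas-phase ones throughout, and a solvent model is laid on them in single-point calculations; the zero of every barrier is the reactant at its lowest located minimum. This step's barrier is 11.8 kcal/mol in the gas phase and 13.0 kcal/mol in a conductor-like polarizable continuum model of toluene, a shift of +1.2 kcal/mol with the change of medium. Taking the 81 counted steps of the class together, the barrier shifts by a median of +1.2 kcal/mol, in eight of ten steps by +0.5 kcal/mol to +1.8 kcal/mol; this step is one of the counted; it lies within that span. When a further step of the class is taken up, its barrier in the gas phase plus 1.2 kcal/mol stands for the one in the conductor-like model of toluene, plus or minus 0.7 kcal/mol, the span's greatest distance from the median; what the margin covers is the shift's spread among the counted steps, not a model's error; the margin of this class is larger than half of its median shift (0.7 kcal/mol against 1.2 kcal/mol): in eight of ten counted steps the barrier shifts the same way, by +0.5 kcal/mol at one end and +1.8 kcal/mol at the other. For the step at hand, 11.8 kcal/mol plus 1.2 kcal/mol gives 13.0 kcal/mol, the very value computed in the conductor-like model of toluene, to the tenth; without the 1.2 kcal/mol of the rule the gap is 1.2 kcal/mol. The transition state computed for this step is a boat.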